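What happens in the step `CC(=O)OC[C:7]([C-:6](S(C)(=O)=O)[N+:2](C)=[CH2:3])=[O:5]>>CC(=O)OC[C:7]1=[C:6](S(C)(=O)=O)[N:2](C)[CH2:3][O:5]1`, and how high is its barrier?

C6 carries the formal negative charge and bears a methylsulfonyl group; it is bonded to N2 and to C7. N2 carries the formal positive charge and a methyl group, and it is double-bonded to the methylene end, C3. C7 is a carbonyl carbon, double-bonded to O5, and it bears an acetoxymethyl group. The step drawn here, read from left to right, is a ring closure of an acyl azomethine ylide to a 4-oxazoline.

The product `CC(=O)OC[C:7]1=[C:6](S(C)(=O)=O)[N:2](C)[CH2:3][O:5]1` holds a five-membered ring. C3-O5 is the new bond that closes it. As drawn, N2-C3 drops to a single bond, C7-O5 drops to a single bond, and C6-C7 rises to a double bond. What does the transition state look like, then, and where does it lie between the two ends?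

By bond order is meant the Wiberg bond order in the IAO basis, by charge the IAO charge, at B3LYP-D3(BJ)/def2-SVP. The saddle point shows C3-O5 measuring 1.97 Å at the transition state, and the product has C3-O5 measuring 1.42 Å at the product end of the path. The new bond has a C3-O5 bond order of 0.41 at the transition state, and C3-O5 stands at 37% of its change in bond order. This is an early transition state. Among the bonds of the ring being closed, the optimised structure has an N2-C3 bond order of 1.42 at the transition state, a C7-O5 bond order of 1.41 and a C6-C7 bond order of 1.43.

How do the charges at the two ends of the new bond compare along the way? The calculation has C3 with a charge of -0.12 e at the reactant end of the path and C3 with a charge of -0.01 e at the transition state. Its partner has O5 with a charge of -0.49 e at the reactant end of the path and O5 with a charge of -0.44 e at the transition state.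

How high is the climb, and where does the step end? Here the level is ωB97M-V/def2-TZVP//B3LYP-D3(BJ)/def2-SVP in the gas phase, energies are told in electronic energy and a barrier is measured from the minimum at the reactant end of the path, save where something else is named. The climb comes out as a barrier of 3.7 kcal/mol above the minimum at the reactant end of the path, in electronic energy at ωB97M-V/def2-TZVP//B3LYP-D3(BJ)/def2-SVP in the gas phase. The step ends with a -10.9 kcal/mol reaction energy between the minima at the two ends of the path, in electronic energy at ωB97M-V/def2-TZVP//B3LYP-D3(BJ)/def2-SVP in the gas phase.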